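The forecaster thought of the product ring before anything else on seeing `[CH:9]#[N+:8][NH-:2].COc1cccc([C:1]#[CH:3])c1>>COc1cccc(-[c:1]2[cH:9][n:8][nH:2][cH:3]2)c1`. The step drawn here, read from left to right, is a 1,3-dipolar cycloaddition of a nitrile imine to an alkyne. Partner A is `[CH:9]#[N+:8][NH-:2]`, which bears N2, N8 and C9, and partner B is `[CH:3]#[C:1]c1cccc(OC)c1`, which bears C1 and C3. Partner A has a carbon at one end and a nitrogen at the other, with a formal positive charge on the central N8 and a formal negative charge on N2; C9 and N2 each carry one hydrogen. Partner B is a terminal alkyne: C1 carries the aryl ring, C3 carries hydrogen, and the methoxy group stands meta to the alkyne on that ring. Two bonds form. C9-C1 joins the carbon end of partner A to the aryl-bearing alkyne carbon, and N2-C3 joins the nitrogen end to the terminal alkyne carbon. The ring of the product runs C1, C9, N8, N2, C3 and back to C1, five atoms in all.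

The forecaster reasoned that closing this ring should release a great deal of energy, and that the transition state should therefore sit early on the path with both forming bonds still long. The forecaster judged the carbon end of partner A to be the more nucleophilic terminus and, probably mistakenly, C1 to be the better electrophilic site, which in an aryl alkyne is usually the terminal carbon, here C3. The forecaster reasoned that the aryl ring should stabilise charge on the carbon next to it, and that C3 should lie open to the nitrogen end. It expected C9-C1 to be the shorter forming bond at the transition state and N2-C3 to be the longer one. The forecaster judged partner A to be a reactive species and partner B to be a decent reaction partner, and it expected a low barrier.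

In the calculation, the reacting atoms of the transition state form a ring of five atoms. The optimised saddle point has C9-C1 at 2.33 Å at the transition state; the forecast of 2.25 Å for C9-C1 was 0.08 Å too short, which counts as a hit. For the bond to nitrogen, the same structure has N2-C3 at 2.38 Å; the forecast of 2.45 Å for N2-C3 was 0.07 Å too long, which counts as a hit. The path ends with C9-C1 at 1.43 Å at the product end of the path and N2-C3 at 1.36 Å.

The electrons give a second measure of the geometry, and by bond order is meant the Wiberg bond order in the IAO basis, by charge the IAO charge, at B3LYP-D3(BJ)/def2-SVP. The saddle point carries a bond order of 0.22 for C9-C1 at the transition state and a bond order of 0.22 for N2-C3. Inside the two partners, the computed structure has a bond order of 1.49 for N8-N2, a bond order of 2.14 for C9-N8 and a bond order of 2.58 for C1-C3. On average the two forming bonds stand at 17% of their change in bond order. The blind forecast that the transition state would be early holds: the saddle point is early. The path has a single stage.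

Charge also moves between the two molecules: partner A has given up 0.05 e of charge at the transition state, and partner B has taken up 0.05 e of charge at the transition state. The frontier orbitals of partner A are the HOMO of partner A at -6.5 eV at B3LYP-D3(BJ)/def2-SVP and the LUMO of partner A at -0.7 eV at B3LYP-D3(BJ)/def2-SVP. Those of partner B are the HOMO of partner B at -6.2 eV at B3LYP-D3(BJ)/def2-SVP and the LUMO of partner B at -1.0 eV at B3LYP-D3(BJ)/def2-SVP. The gap from the HOMO of partner A to the LUMO of partner B at B3LYP-D3(BJ)/def2-SVP, 5.5 eV, and the gap from the HOMO of partner B to the LUMO of partner A at B3LYP-D3(BJ)/def2-SVP, 5.5 eV, are about the same.

Energies remain, and unless something else is named, barriers are counted from the separated molecules and given in electronic energy, in the gas phase, at ωB97M-V/def2-TZVP//B3LYP-D3(BJ)/def2-SVP. The 10.9 kcal/mol of electronic energy to distort partner A, the 6.7 kcal/mol of electronic energy to distort partner B and the electronic interaction energy of -10.2 kcal/mol between them add up to the barrier of 7.4 kcal/mol in electronic energy above the separated molecules at B3LYP-D3(BJ)/def2-SVP in the gas phase. For the step as a whole, the calculation reaches a reaction energy of -110.4 kcal/mol between the separate, relaxed molecules of the two sides, in electronic energy at ωB97M-V/def2-TZVP//B3LYP-D3(BJ)/def2-SVP in the gas phase. The climb to the saddle point comes out as a 9.8 kcal/mol barrier above the separated molecules, in electronic energy at ωB97M-V/def2-TZVP//B3LYP-D3(BJ)/def2-SVP in the gas phase; the blind forecast of 10.0 kcal/mol for the barrier in electronic energy above the separated molecules at ωB97M-V/def2-TZVP//B3LYP-D3(BJ)/def2-SVP in the gas phase was 0.2 kcal/mol too high, which counts as a hit.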